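`[CH:4]#[N+:5][CH2-:2].c1coc(C[C:6]#[CH:9])n1>>c1coc(C[C:6]2=[CH:9][CH2:2][N:5]=[CH:4]2)n1`

`c1ccc([C:4]#[N+:5][CH2-:2])cc1.c1coc(C[C:6]#[CH:9])n1>>c1ccc([C:4]2=[N:5][CH2:2][CH:9]=[C:6]2Cc2ncco2)cc1`

Read from left to right, both reactions drawn here are of one class: each is a 1,3-dipolar cycloaddition of a nitrile ylide to an alkyne.

The single change between the two structures is the group on C4: a hydrogen atom in the hydrogen member, a phenyl ring in the phenyl member. This group stands directly on a reacting atom, for C4 takes on a new bond in the cycloaddition. Each ylide is a chain of three atoms. C4 is joined to N5 by a triple bond, N5 bears a positive formal charge, and C2 is a methylene end with a negative formal charge, singly bonded to N5. The alkyne partner is one molecule in both members: a terminal alkyne in which C9 bears a hydrogen atom and C6 bears a methylene linker. This linker leads to the carbon between oxygen and nitrogen in an oxazole, a five-membered ring of one oxygen, one nitrogen and three carbon atoms. Two bonds form in both members: C4-C6 and C2-C9. C6-C9, triple in the alkyne, is drawn double in the product, and the carbon-nitrogen triple bond of the ylide is drawn double there too. Each product holds a new five-membered ring of four carbon atoms and one nitrogen atom. Its atoms run C4, N5, C2, C9, C6, with C2 as a ring methylene. C6 keeps the linker to the oxazole, and C4 keeps its hydrogen atom in the hydrogen member's product and its phenyl ring in the phenyl member's.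

The two barriers have the same kind of zero: the separated molecules; the geometries come from the gas phase for both media; two barriers that lie 1.0 kcal/mol or less apart count as too close to call; every barrier below is an electronic energy at B3LYP-D3(BJ)/def2-SVP.

The hydrogen member's barrier stands at 4.8 kcal/mol and the phenyl member's at 2.3 kcal/mol in the gas phase: the two lie 2.5 kcal/mol apart, and the phenyl member has the lower barrier.

In a conductor-like polarizable continuum model of acetonitrile the barrier is 7.5 kcal/mol for the hydrogen member and 4.3 kcal/mol for the phenyl member: the phenyl member has the lower barrier, by 3.2 kcal/mol.

Set against the gas phase, the conductor-like model of acetonitrile moves the hydrogen member's barrier by +2.7 kcal/mol and the phenyl member's by +2.0 kcal/mol; with its sign, as the phenyl member's barrier less the hydrogen member's, the gap reads -2.5 kcal/mol and then -3.2 kcal/mol: a move of 0.7 kcal/mol.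

Across 242 counted pairs of 245 reactions in this class, a gap moves by 0.4 kcal/mol in the median where a barrier moves by 1.8 kcal/mol (sizes alone), and by 0.8 kcal/mol or less in eight pairs of ten; 167 of the pairs have a gap that is called in the gas phase: in the conductor-like model of acetonitrile the order is kept in 154 of these, turned round in none and too close to call in 13; this pair is among those counted.

For a further pair of this class, the gap in the conductor-like model of acetonitrile is usually found within 0.8 kcal/mol of the gap in the gas phase; the barriers themselves move at least twice as far: 1.8 kcal/mol in the median against 0.4 kcal/mol; what is counted is what the change of medium does to a pair's gap, not the error of the continuum model.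

This pair's own move of the gap, 0.7 kcal/mol, lies within the 0.8 kcal/mol that covers eight cases of ten; and the order stands: the lower barrier is the phenyl member's in the gas phase and in the conductor-like model of acetonitrile.

How often such an estimate holds was counted on some computed cases of the class; for further cases it may hold less often.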